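The bonds to make and break, by atom label, come straight from the drawing: `F[C:8]F.O=C[C:9](F)=[CH2:5]>>O=C[C@@:9]1(F)[C:8](F)(F)[CH2:5]1`. The step drawn here, read from left to right, is an addition of a singlet carbene to an alkene (cyclopropanation). Two bonds form, C8-C5 and C8-C9, and both end at C8. Nothing breaks outright, but C5-C9 drops to a single bond. On the left stands difluorocarbene, `F[C:8]F`: C8 is neutral, with two fluorines on it and no hydrogen. C8 starts with two bonds and ends with four. Its partner is `[CH2:5]=[C:9](F)C=O`, an aldehyde with a terminal alkene. The two alkene carbons differ: C5 is a bare methylene end with two hydrogens, while C9 bears one fluorine and the aldehyde group. On the right stands one molecule, `O=C[C@:9]1(F)[CH2:5][C:8]1(F)F`, a cyclopropane with three fluorines and an aldehyde group. C9 becomes a stereocentre, drawn as a single enantiomer. The two reaction energies told here are taken between the separate, relaxed molecules of the two sides, as the product side's energy less the reactant side's; in this class two molecules become one; energies, geometries and harmonic frequencies alike come from B3LYP-D3(BJ)/def2-SVP, gas phase; 298.15 K, every species an ideal gas at 1 atm. The correction of this step is +15.9 kcal/mol: its reaction energy is -48.1 kcal/mol in electronic energy and -32.2 kcal/mol in free energy. +13.3 kcal/mol is the entropy term by itself: two freely moving molecules have become one, which trades translation and rotation for vibration; zero-point energy and thermal enthalpy make up the other +2.6 kcal/mol of the correction. Whatever the class, over 22,021 computed steps in which two molecules become one, the largest with 28 non-hydrogen atoms, the middle one of the corrections is +18.1 kcal/mol; four in five stay between +16.1 kcal/mol and +19.7 kcal/mol; where no class is known, add 18.1 kcal/mol to the electronic reaction energy and keep a margin of 2.0 kcal/mol. The margin is too narrow for some kinds of joining, though, whose correction is only about 15 kcal/mol. +16.7 kcal/mol is the median correction of 134 counted steps of this one class; four in five of them lie from +16.1 kcal/mol to +17.2 kcal/mol; this step lies under that range. The reaction energy in free energy of a further step of this class is estimated by its electronic reaction energy plus 16.7 kcal/mol, the margin being 0.6 kcal/mol, as far as that range reaches from the median; the margins told here describe the correction's spread, not the reaction energy's accuracy. This step by the coarser rule: -30.0 kcal/mol, against -32.2 kcal/mol from the calculation, a gap of 2.2 kcal/mol, outside that rule's margin of 2.0 kcal/mol. The class's rule yields -48.1 kcal/mol plus 16.7 kcal/mol, that is -31.4 kcal/mol, and leaves 0.8 kcal/mol to the computed -32.2 kcal/mol: outside the class's margin of 0.6 kcal/mol; the nearer estimate is the class's.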